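The forecaster's first thought on seeing these structures: this should be a sigmatropic shift of the aryl allyl ether type.

Structures first, for my own later use. The reactant is `[CH2:6]=[CH:9][CH2:8][O:11][c:3]1cc[cH:1][c:2](C(=O)OCC)[cH:7]1`. Its six-membered ring carries the ester group on C2 and the allyl ether on C3, with O11 as the link to C8. C7 is the ring carbon between C2 and C3. The allyl chain runs from C8 through C9 to C6, with the double bond between C9 and C6. The product is `[CH2:8]=[CH:9][CH2:6][C@@H:7]1[C:3](=[O:11])C=C[CH:1]=[C:2]1C(=O)OCC`, a cyclohexadienone. C7 bears the chain through C6 there, C3 is a carbonyl carbon, and C2 keeps the ester group. C7-C6 forms. O11-C8 breaks. C3-O11 rises to a double bond. C8-C9 rises to a double bond. C1-C2 rises to a double bond. C7-C3 drops to a single bond. C9-C6 drops to a single bond. C2-C7 drops to a single bond. The atoms O11, C3, C7, C6, C9 and C8 make up the six-membered ring of the transition state, which has a boat shape. C1-C2 lies outside that ring.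

Now the forecaster's path to a barrier. The forecaster reasoned that the boat array would carry a penalty from eclipsing. It expected a poorer alignment of the developing pi systems as well. The forecaster thought the ester group on C2 would matter too. It argued that the group would draw electron density from the ring and that C7 would be a weaker nucleophile toward the allyl terminus, which should push the barrier up. The forecaster reasoned that both penalties should go on top of the usual barrier for an aromatic rearrangement.

For the geometry, the forecaster expected both partial bonds to be stretched at the transition state. It expected O11-C8 to be somewhat shorter than C7-C6 because developing carbonyl character at C3 and O11 should assist the break and C7 should only be starting to pyramidalise. The forecaster pictured a transition state roughly midway in bond order terms.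

Now the calculation. Energies are given in free energy (low modes after Grimme, 1 atm) at ωB97M-V/def2-TZVP//B3LYP-D3(BJ)/def2-SVP in the gas phase, unless something else is named, and a barrier is counted from the minimum at the reactant end of the path. For this boat path the calculation gives a barrier of 42.4 kcal/mol in free energy (low modes after Grimme, 1 atm) above the minimum at the reactant end of the path at ωB97M-V/def2-TZVP//B3LYP-D3(BJ)/def2-SVP in the gas phase. The blind forecast of 35.0 kcal/mol for the barrier in free energy (low modes after Grimme, 1 atm) above the minimum at the reactant end of the path at ωB97M-V/def2-TZVP//B3LYP-D3(BJ)/def2-SVP in the gas phase lies 7.4 kcal/mol under the calculated value. Next comes a reaction energy in free energy (low modes after Grimme, 1 atm) between the minima at the two ends of the path at ωB97M-V/def2-TZVP//B3LYP-D3(BJ)/def2-SVP in the gas phase that comes to 10.2 kcal/mol.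

On to the geometry, starting with the ether link. The reactant has O11-C8 measuring 1.42 Å at the reactant end of the path. The optimised transition state has O11-C8 measuring 2.18 Å at the transition state. The forecast of 2.20 Å for O11-C8 is 0.02 Å longer than the calculated value and counts as a hit.

The new carbon-carbon bond is the other question. The path finishes with C7-C6 measuring 1.57 Å at the product end of the path. Back at the saddle region, the transition state has C7-C6 measuring 2.24 Å at the transition state. The forecast of 2.30 Å for C7-C6 is 0.06 Å longer than the calculated value and counts as a hit.

What about the electrons? By bond order is meant the Wiberg bond order in the IAO basis, by charge the IAO charge, at B3LYP-D3(BJ)/def2-SVP. The two bonds that carry the shift come out with a bond order of 0.35 for C7-C6 at the transition state and a bond order of 0.26 for O11-C8. On the carbonyl side of the ring the structure has a bond order of 1.46 for C3-O11 and a bond order of 1.18 for C7-C3. The allyl side shows a bond order of 1.53 for C8-C9 and a bond order of 1.42 for C9-C6. Around the ester-bearing carbon there are a bond order of 1.24 for C2-C7 and a bond order of 1.50 for C1-C2.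

For the charges, the oxygen appears as O11 with a charge of -0.33 e at the reactant end of the path, then O11 with a charge of -0.45 e at the transition state. Its old partner appears as C8 with a charge of -0.04 e at the reactant end of the path, then C8 with a charge of -0.15 e at the transition state.

Last comes the look of the transition state. Along the route as a whole, the path has a single stage. For the forming bond, C7-C6 has made 37% of its change in bond order at the transition state. For the breaking bond, O11-C8 has made 73% of its change in bond order. Setting the two side by side, at the transition state, O11-C8 is further along than C7-C6. The step carries a synchronicity of 0.68 at the transition state. Taking both bonds at once, on average the two forming and breaking bonds stand at 55% of their change in bond order at the transition state. As to where the saddle point lies, the blind forecast that the transition state would be central holds: the saddle point is central.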